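Which bonds have to be made and broken in `C[CH:1]=[C:7]=O.CC(C)OC[CH:9]=[O:6]>>CC(C)OC[C@H:9]1[C@@H:1](C)[C:7](=O)[O:6]1`? Two bonds form, C1-C9 and C7-O6. C1-C7 drops to a single bond, and C9-O6 drops to a single bond. Neither of these two is cut through: the atoms at each end stay joined.

What does each partner bring to these changes? The one partner is `C[CH:1]=[C:7]=O`. C1 carries a methyl group and one hydrogen and is doubly bonded to C7, and C7 in turn is doubly bonded to an oxygen that bears no label. That oxygen stays doubly bonded to C7 in the product too. The other partner is `CC(C)OC[CH:9]=[O:6]`. C9 carries one hydrogen and a methylene group and is doubly bonded to O6. The methylene group leads through an ether oxygen to an isopropyl group, and none of the bonds in this side chain changes.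

Which atom goes to which? The new bond C1-C9 joins the methyl-bearing carbon to the carbon that carries the side chain. The new bond C7-O6 joins the central carbon of the one partner to the oxygen of the other. Read around the atoms, C9 is bonded to C1, C1 to C7, C7 to O6 and O6 back to C9, so the four labelled atoms close on themselves.

What stands at the end? The product `CC(C)OC[C@@H:9]1[O:6][C:7](=O)[C@@H:1]1C` holds a four-membered ring of three carbons and one oxygen. C7 bears its doubly bonded oxygen outside the ring and is single-bonded to O6, so the ring contains an ester group. C1 bears the methyl group and a hydrogen, C9 bears the side chain and a hydrogen, and both are drawn with a defined configuration. No atom leaves: everything in the two partners stands in the product.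

What barrier does this step carry? Each number in a solvent rests on single points at the gas-phase geometries, in electronic energy at B3LYP-D3(BJ)/def2-SVP, and is set against the gas phase; the barrier is counted from the complex of the two partners; up to 0.5 kcal/mol counts as about the same. The calculation finds a barrier of 24.8 kcal/mol in the gas phase.

Acetonitrile lowers the barrier by 0.8 kcal/mol in the conductor-like model and lowers it by 1.0 kcal/mol in SMD. Toluene lowers the barrier by 0.4 kcal/mol in the conductor-like model and lowers it by 0.5 kcal/mol in SMD: both count as about the same as in the gas phase. Between the two solvents in the conductor-like model the barrier differs by 0.4 kcal/mol, which counts as about the same.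

By charge is meant the IAO charge. The labelled atoms are the methyl-bearing carbon C1 and its doubly bonded neighbour C7 in the one partner, and the carbon C9 and its doubly bonded oxygen O6 in the other: C1-C9 forms, C7-O6 forms, C1-C7 drops to a single bond and C9-O6 drops to a single bond. Signs aside, the labelled atoms bear about as much charge at the transition state as at the reactant end of the path. Of every 100 steps computed alike whose labelled atoms bear about as much charge, signs aside, at the transition state, acetonitrile in the conductor-like model lowers the barrier in 55, leaves it about the same in 33 and raises it in 12: this step is one of the 55 with the lower barrier; in SMD acetonitrile lowers this step's barrier.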